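Start with what has to be made and what has to be broken in `COC(=O)[N-:2][N+:8](C)=[CH2:3].COC(=O)O[CH:5]=[CH2:9]>>COC(=O)O[C@H:5]1[CH2:3][N:8](C)[N:2](C(=O)OC)[CH2:9]1`. C3-C5 and N2-C9 are the two new bonds. C3-N8 drops to a single bond, and C5-C9 drops to a single bond as well. The labels need care: C3 is the methylene end on N8, the nitrogen that carries the methyl group, and N2 carries the methoxycarbonyl group. C5 carries the methoxycarbonyloxy group, and C9 is the terminal methylene of the alkene. In the product, C5, C3, N8, N2 and C9 make up a ring of five atoms.

The step drawn here, read from left to right, is a 1,3-dipolar cycloaddition of an azomethine imine to an alkene.

The drawing carries no energy. How high does the saddle point stand, and counted from where? How far does that number differ from level to level? And how do the two sides of the reaction lie against each other? The saddle point, of endo shape, and the minima on both sides were optimised at B3LYP-D3(BJ)/def2-SVP. Every other level is a single point on those structures.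

A height needs a convention before it can be trusted. Here the level is B3LYP-D3(BJ)/def2-SVP in the gas phase, energies are told in electronic energy and a barrier is measured from the separated molecules, save where something else is named. On that count the calculation finds a barrier that comes to 0.4 kcal/mol above the separated molecules, in electronic energy at B3LYP-D3(BJ)/def2-SVP in the gas phase. Does the height depend on where the count starts? Starting from the complex of the two partners, the step has a barrier that comes to 8.8 kcal/mol above the complex of the two partners, in electronic energy at B3LYP-D3(BJ)/def2-SVP in the gas phase. Counted from the complex of the two partners the barrier in electronic energy at B3LYP-D3(BJ)/def2-SVP in the gas phase is 8.4 kcal/mol higher than counted from the separated molecules. Keep basis-set superposition in mind: with a double-zeta basis, partners that sit close use each other's basis functions, so the complex and the saddle point both come out a few kcal/mol too low relative to the separated molecules.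

A careful reader now turns to the level, since a barrier is always a barrier at some level. What do the single points make of this saddle point?

The first single-point level brings a barrier that comes to 5.4 kcal/mol above the separated molecules, in electronic energy at ωB97X-D/6-311+G(d,p)//B3LYP-D3(BJ)/def2-SVP in the gas phase. The second brings a barrier that comes to 7.8 kcal/mol above the separated molecules, in electronic energy at ωB97X-D/def2-TZVP//B3LYP-D3(BJ)/def2-SVP in the gas phase.

What about the two ends of the step, the reactants apart and the product? For these the calculation has a reaction energy of -51.3 kcal/mol between the separate, relaxed molecules of the two sides, in electronic energy at B3LYP-D3(BJ)/def2-SVP in the gas phase. The first single-point level brings a reaction energy of -54.5 kcal/mol between the separate, relaxed molecules of the two sides, in electronic energy at ωB97X-D/6-311+G(d,p)//B3LYP-D3(BJ)/def2-SVP in the gas phase. The second brings a reaction energy of -51.8 kcal/mol between the separate, relaxed molecules of the two sides, in electronic energy at ωB97X-D/def2-TZVP//B3LYP-D3(BJ)/def2-SVP in the gas phase.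

One question is left for the barrier: how wide is the gap between the level of the optimisation and each single point? From B3LYP-D3(BJ)/def2-SVP to ωB97X-D/6-311+G(d,p)//B3LYP-D3(BJ)/def2-SVP the barrier, counted from the separated molecules, rises by 5.0 kcal/mol; both barriers are in electronic energy in the gas phase. Then, from B3LYP-D3(BJ)/def2-SVP to ωB97X-D/def2-TZVP//B3LYP-D3(BJ)/def2-SVP the barrier, counted from the separated molecules, rises by 7.4 kcal/mol; both barriers are in electronic energy in the gas phase.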